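`C[S@@:3](=O)[O:4][CH2:1][C:6](C(F)(F)F)=[CH2:2]`

C2-S3 has to be made and C1-O4 has to be broken in `C[S@@:3](=O)[O:4][CH2:1][C:6](C(F)(F)F)=[CH2:2]>>C[S@:3](=O)([CH2:2][C:6](C(F)(F)F)=[CH2:1])=[O:4]`. As drawn, from left to right, this step is a [2,3] rearrangement of an allyl sulfinate to an allyl sulfone. The reactant is a single neutral molecule. S3 carries a methyl group, a doubly bonded oxygen and O4, and O4 is a singly bonded link between S3 and the methylene carbon C1. C1 is joined to C6, which bears the trifluoromethyl group and a double bond to C2, the terminal methylene carbon of the alkene. The new bond to sulfur therefore forms at the alkene end, away from the carbon that holds O4. In the same step, C2-C6 drops to a single bond, C6-C1 rises to a double bond, and O4-S3 rises to a double bond. At the saddle point, the reacting atoms S3, O4, C1, C6 and C2 form a ring of five atoms. What is new in the product is a sulfone sulfur: S3 bears two doubly bonded oxygens, the methyl group and C2, and C1 is now the terminal methylene carbon of the alkene. In this class one molecule passes through the saddle point; its barriers here are measured from the reactant at its lowest located minimum, at B3LYP-D3(BJ)/def2-SVP, gas phase, on that level's own geometries and harmonic frequencies. The zero-point energy is the vibrational energy left at absolute zero; the saddle point's share less the starting point's is added to the electronic barrier. This step's barrier: 34.6 kcal/mol in electronic energy, 33.5 kcal/mol with zero-point energy; the correction is -1.1 kcal/mol. Counted over 48 of the class's steps, the correction has a median of -1.1 kcal/mol; the middle four fifths reach from -1.4 kcal/mol to -0.9 kcal/mol; the step told here lies inside that range. To estimate a further step of this class, take 1.1 kcal/mol off its electronic barrier and expect to be within 0.3 kcal/mol, as for at least four in five counted steps. For this step the median correction gives 33.5 kcal/mol, the computed barrier 33.5 kcal/mol: a gap of 0.0 kcal/mol, inside the margin.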